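At the reactant end of the path lies a ring of four atoms, and the reaction as drawn is `CCO[C@@H:6]1[CH:3]=[CH:9][S:5]1>>CCO/[CH:6]=[CH:3]/[CH:9]=[S:5]`. As drawn, from left to right, this step is a four-electron ring opening of a 2H-thiete. On the left, C6 carries the ethoxy group and one hydrogen and is bonded to both C3 and S5; C3 and C9 share the double bond of the ring, and C9 is bonded to S5. C3 and C9 each carry one hydrogen on both sides of the arrow. On the right no ring remains: the ethoxy group still stands on C6, and the open chain runs on through C3 and C9 to a terminal S5.

Read from the two drawings, S5-C6 breaks. C3-C6 rises to a double bond, S5-C9 rises to a double bond, and C9-C3 drops to a single bond. S5-C6 is the one bond that the drawings show breaking, so its length and order are the ones to follow along the path. Bond orders are Wiberg bond orders in the IAO basis. The setting, unless another is named: electronic energy, B3LYP-D3(BJ)/def2-SVP, the gas phase, with a barrier measured from the minimum at the reactant end of the path.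

Look at S5 and C6. 1% into the stretch of the path in which the bonds change, the electronic energy at B3LYP-D3(BJ)/def2-SVP in the gas phase stands at 1.2 kcal/mol above the minimum at the reactant end of the path; S5-C6 is 2.03 Å long (bond order 0.82).

S5-C6 has to break somewhere along this stretch. Where does the transition state lie? 50% of the stretch of the path in which the bonds change lies before the transition state. The path has a single stage. What do S5 and C6 show at that place? 50% into the stretch of the path in which the bonds change, the electronic energy at B3LYP-D3(BJ)/def2-SVP in the gas phase stands at 6.7 kcal/mol above the minimum at the reactant end of the path; S5-C6 is 2.49 Å long (bond order 0.47).

How high does the transition state stand? The calculation finds a barrier that comes to 6.7 kcal/mol in electronic energy above the minimum at the reactant end of the path at B3LYP-D3(BJ)/def2-SVP in the gas phase. Beside it stands a barrier that comes to 12.1 kcal/mol in electronic energy above the minimum at the reactant end of the path at ωB97M-V/def2-TZVP//B3LYP-D3(BJ)/def2-SVP in the gas phase.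

The drawings name several bonds, and the next two questions turn from height to progress. How far has the bond change come at the transition state? Judged by how far the bond change has come at the transition state, 52% (under 40% early, over 60% late), the transition state is central; the per cent of the stretch says where it lies on the way, which is another measure. And where on the stretch does S5-C6 reach the middle of its own change? S5-C6 reaches half of its change at 48% of the stretch of the path in which the bonds change.

Then S5 and C6 are the atoms to look at once more. 99% into the stretch of the path in which the bonds change, the electronic energy at B3LYP-D3(BJ)/def2-SVP in the gas phase stands at 0.9 kcal/mol below the minimum at the reactant end of the path; S5-C6 is 2.88 Å long (bond order 0.16). The path goes on beyond the point at 99% of that stretch: the energy there is still 13.7 kcal/mol above the minimum at the product end of the path. The calculation gives a reaction energy that comes to -14.6 kcal/mol in electronic energy between the minima at the two ends of the path at B3LYP-D3(BJ)/def2-SVP in the gas phase.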